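Look at the drawing first: `c1(C(=O)N(c2c(cc(c(C)[c:1]2)F)C)C[CH:2]=[CH2:9])cc(ccc1)S(NC1(C)COC1)(=O)=O>>c1cc(C(N2C[C@@H:2]([CH2:9])[c:1]3c(c(F)cc(C)c32)C)=O)cc(S(=O)(NC2(COC2)C)=O)c1`. C1 is the radical carbon on the aryl ring. One ring neighbour of C1 carries a methyl group, and the other carries the amide nitrogen. That nitrogen also bears the allyl arm, whose double bond joins C2 to C9, and an aroyl group that carries the sulfonamide and the oxetane ring.

The change drawn is an attack of an aryl radical on an allyl group that makes a five-membered ring.

The new bond is C2-C1, and C9-C2 falls to a single bond, with the radical on C9 in the product.

The forecaster reasoned that aryl radicals were very reactive and that a weak pi bond would be traded for a strong sigma bond. It expected a strongly exothermic step and an early transition state with the forming bond long. The tether should compress that bond only slightly. The forecaster argued that the ring closure would force an imperfect angle of approach to the pi orbital. It reasoned that the methyl group beside the nitrogen would twist the aryl ring from the amide plane and that the allyl arm would pay a torsional cost to rotate toward the radical. The remote sulfonamide and oxetane groups should have little effect.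

In the calculation the reactant shows C9-C2 at 1.32 Å at the path's reactant end. The saddle point has C2-C1 at 2.31 Å at the saddle and C9-C2 measuring 1.34 Å at the saddle. As for the forming bond, the guess of 2.30 Å for C2-C1 lay 0.01 Å too short. The product has C2-C1 measuring 1.52 Å in the path's last minimum and C9-C2 measuring 1.48 Å at the product end.

Now the energies: gas-phase electronic energy is meant, measured from the minimum at the start of the path. A neural network potential named OrbMol v2 produced the geometries and energies.

How high is the climb? The calculation arrives at a barrier that comes to 1.5 kcal/mol. The blind guess of 6.0 kcal/mol for the barrier turned out 4.5 kcal/mol too high. For the step as a whole the computation gives a reaction energy that comes to -35.9 kcal/mol between the two end minima. One initial conformer underlies the barrier. The potential aims to copy ωB97M-V with def2-TZVPD.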